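`[N-:8]=[N+:6]=[O:2].Clc1cccc([C:5]#[CH:7])c1`

We have two bonds to make on this board: O2-C5 and N8-C7. Nothing drawn here has to break outright: O2, N6 and N8 stay linked in one chain, and C5 stays joined to C7. Let us write the whole thing out and read it from left to right: `[N-:8]=[N+:6]=[O:2].Clc1cccc([C:5]#[CH:7])c1>>Clc1cccc(-[c:5]2[o:2][n:6][n:8][cH:7]2)c1`.

As drawn, from left to right, this step is a 1,3-dipolar cycloaddition of nitrous oxide to an alkyne.

Take the partners in turn. In `[N-:8]=[N+:6]=[O:2]` the chain runs from O2 through N6 to N8, with a formal positive charge on N6 and a formal negative charge on N8. O2 and N8 are the two ends of this chain, and each of them has to pick up a new partner. In `Clc1cccc([C:5]#[CH:7])c1` the triple bond runs between C5 and C7; C5 carries the chlorophenyl ring and C7 carries the hydrogen. The alkyne has two different ends, so O2 and N8 have two ways to pair with them, and the drawing takes the pairing of O2 with C5. On the right, `Clc1cccc(-[c:5]2[o:2][n:6][n:8][cH:7]2)c1` has O2 bonded to C5 and N8 bonded to C7. The chain and the two alkyne carbons now make one five-membered ring, with N6 between O2 and N8 and the chlorophenyl ring on C5.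

The drawing leaves the path open, so we walk along it from the reactant end. One convention for the board: energies are given in electronic energy at B3LYP-D3(BJ)/def2-SVP in the gas phase and a barrier is counted from the complex of the two partners, unless something else is named. Likewise, the charges are IAO charges and the bond orders are of Wiberg's kind, in the IAO basis.

Look at the pairs O2 with C5 and N8 with C7: once 24% of the stretch of the path in which the bonds change lies behind, the electronic energy at B3LYP-D3(BJ)/def2-SVP in the gas phase has come to 26.5 kcal/mol above the complex of the two partners; O2-C5 measures 2.27 Å (bond order 0.19), N8-C7 measures 2.07 Å (0.30).

Where along the stretch does the transition state lie? The transition state comes at 31% of the stretch of the path in which the bonds change.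

How high does that saddle point stand? The calculation gives a barrier of 27.2 kcal/mol in electronic energy above the complex of the two partners at B3LYP-D3(BJ)/def2-SVP in the gas phase. Beside it stands a barrier of 31.4 kcal/mol in electronic energy above the complex of the two partners at ωB97M-V/def2-TZVP//B3LYP-D3(BJ)/def2-SVP in the gas phase.

How far have the forming bonds O2-C5 and N8-C7 come at that saddle point? At the transition state the two forming bonds stand, on average, at 26% of their change in bond order; under 40% counts as early and over 60% as late, so it is early; the per cent of the stretch measures something else, the place on the way.

Do N8-C7 and O2-C5 change together or one after the other? Along the path N8-C7 changes before O2-C5. N8-C7 reaches half of its change at 45% of the stretch of the path in which the bonds change, and O2-C5 reaches half of its change at 60% of that stretch. The path has a single stage.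

Now the atoms O2, C5, N8 and C7 once more: once 100% of the stretch of the path in which the bonds change lies behind, the electronic energy at B3LYP-D3(BJ)/def2-SVP in the gas phase has come to 32.6 kcal/mol below the complex of the two partners; O2-C5 measures 1.41 Å (bond order 1.08), N8-C7 measures 1.39 Å (1.24).

The path goes on beyond the point at 100% of that stretch: the energy there is still 9.2 kcal/mol above the minimum at the product end of the path. The step comes out with a -41.8 kcal/mol reaction energy in electronic energy between the minima at the two ends of the path at B3LYP-D3(BJ)/def2-SVP in the gas phase.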